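I read the drawing first: `COC(=O)[C:2]1=[CH:5][CH:1]=[CH:7]C1.COC(=O)C[CH:9]=[O:8]>>COC(=O)C[C@@H:9]1[C@H:7]2C[C@:2](C(=O)OC)([CH:5]=[CH:1]2)[O:8]1`. C2 carries the ester group. C2, C5, C1 and C7 sit in a five-membered ring, closed by one methylene. C7 has that methylene beside it and bears one hydrogen. C9 is the aldehyde carbon, double-bonded to O8. Its other neighbour is a methylene carrying a second ester group.

As drawn, from left to right, this step is a hetero-Diels-Alder reaction of a diene with a heterodienophile.

I fix the bond changes now. Two bonds form: C7-C9 and C2-O8. C9-O8 drops to a single bond. C5-C2 drops to a single bond, and so does C7-C1. C1-C5 gains double-bond character. The reacting atoms form a ring of six atoms at the saddle point, and its shape is endo, with the carbonyl of the ester group on C2 turned s-trans to the reacting C5-C2 double bond.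

How high should the barrier be? The forecaster judged that a carbonyl dienophile without acid activation would have a barrier above that of an olefinic one. It reasoned that the ester group on C2 would make the diene a poorer donor. It thought that this deactivation would add to the barrier. The reaction energy comes next. The forecaster reasoned that trading two pi bonds for two sigma bonds would be favourable. It judged that the bridged product with its quaternary bridgehead would give some of that back. It assumed that the lost conjugation between diene and ester would cost something too. The forecaster concluded that the step would still run downhill.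

I need a convention before any number. Energies are given in electronic energy at ωB97M-V/def2-TZVP//B3LYP-D3(BJ)/def2-SVP in the gas phase and a barrier is counted from the separated molecules, unless something else is named.

I start with the bare saddle point, at a barrier of 20.2 kcal/mol in electronic energy above the separated molecules at ωB97M-V/def2-TZVP//B3LYP-D3(BJ)/def2-SVP in the gas phase. The blind forecast of 24.0 kcal/mol for the barrier in electronic energy above the separated molecules at ωB97M-V/def2-TZVP//B3LYP-D3(BJ)/def2-SVP in the gas phase lies 3.8 kcal/mol over the calculated value.

Now I change the kind of energy, one term at a time. Zero-point energy is the vibrational energy a molecule keeps even in its lowest vibrational state. Adding it, I reach a barrier of 22.6 kcal/mol in electronic energy with zero-point energy above the separated molecules at ωB97M-V/def2-TZVP//B3LYP-D3(BJ)/def2-SVP in the gas phase. Enthalpy is my next stop, with a barrier of 21.7 kcal/mol in enthalpy above the separated molecules at ωB97M-V/def2-TZVP//B3LYP-D3(BJ)/def2-SVP in the gas phase. Free energy brings me to a barrier of 36.4 kcal/mol in free energy (harmonic, 1 atm) above the separated molecules at ωB97M-V/def2-TZVP//B3LYP-D3(BJ)/def2-SVP in the gas phase. The low modes are the next thing to treat, and I note a barrier of 37.3 kcal/mol in free energy (low modes after Grimme, 1 atm) above the separated molecules at ωB97M-V/def2-TZVP//B3LYP-D3(BJ)/def2-SVP in the gas phase. The standard state is my last switch. There I note a barrier of 34.5 kcal/mol in free energy (harmonic, 1 M) above the separated molecules at ωB97M-V/def2-TZVP//B3LYP-D3(BJ)/def2-SVP in the gas phase. With both changes in place, I arrive at a barrier of 35.4 kcal/mol in free energy (low modes after Grimme, 1 M) above the separated molecules at ωB97M-V/def2-TZVP//B3LYP-D3(BJ)/def2-SVP in the gas phase.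

I go back to the bare energy and keep the geometries. The barrier in electronic energy above the separated molecules in the gas phase, always with the saddle point and the minima on both sides as optimised at B3LYP-D3(BJ)/def2-SVP, comes to 16.7 kcal/mol at B3LYP-D3(BJ)/def2-SVP, 14.0 kcal/mol at PBE0-D3(BJ)/def2-SVP, 17.4 kcal/mol at PBE0-D3(BJ)/def2-TZVP, 19.0 kcal/mol at ωB97X-D/def2-SVP and 20.2 kcal/mol at ωB97M-V/def2-TZVP.

I compare each level with the one that made the geometries. Set against B3LYP-D3(BJ)/def2-SVP, PBE0-D3(BJ)/def2-SVP//B3LYP-D3(BJ)/def2-SVP lowers the barrier, counted from the separated molecules, by 2.7 kcal/mol; both barriers are in electronic energy in the gas phase. Then, set against B3LYP-D3(BJ)/def2-SVP, PBE0-D3(BJ)/def2-TZVP//B3LYP-D3(BJ)/def2-SVP moves the barrier, counted from the separated molecules, by 0.7 kcal/mol: the two values count as about the same; both barriers are in electronic energy in the gas phase. Then, set against B3LYP-D3(BJ)/def2-SVP, ωB97X-D/def2-SVP//B3LYP-D3(BJ)/def2-SVP raises the barrier, counted from the separated molecules, by 2.3 kcal/mol; both barriers are in electronic energy in the gas phase.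

Where does the step lead? I find a -9.4 kcal/mol reaction energy in electronic energy between the separate, relaxed molecules of the two sides at ωB97M-V/def2-TZVP//B3LYP-D3(BJ)/def2-SVP in the gas phase. The blind forecast of -14.0 kcal/mol for the reaction energy in electronic energy between the separate, relaxed molecules of the two sides at ωB97M-V/def2-TZVP//B3LYP-D3(BJ)/def2-SVP in the gas phase lies 4.6 kcal/mol under the calculated value. The path has a -3.3 kcal/mol reaction energy in electronic energy between the minima at the two ends of the path at ωB97M-V/def2-TZVP//B3LYP-D3(BJ)/def2-SVP in the gas phase. It also has a 2.9 kcal/mol reaction energy in electronic energy between the minima at the two ends of the path at B3LYP-D3(BJ)/def2-SVP in the gas phase.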